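Take the bonds that have to be made and broken, and call them by their atom labels as you read the reaction: `COC(=O)[C:4]1=[C:10](c2ccccc2F)[O:1][C:5](=[O:2])[C:6]1=[O:8]>>COC(=O)[C:4]([C:10](c1ccccc1F)=[O:1])=[C:6]=[O:8].[C-:5]#[O+:2]`. The step drawn here, read from left to right, is a loss of carbon monoxide from a furan-2,3-dione to an alpha-oxoketene.

What is the reactant? It is a five-membered ring of C4, C10, O1, C5 and C6, with O1 as its one oxygen atom. C5 is a carbonyl carbon, double-bonded to O2 and single-bonded to O1 and C6. C6 is a second carbonyl carbon, double-bonded to O8 and single-bonded to C5 and C4. C4 and C10 share the ring's carbon-carbon double bond. C4 bears the methyl ester group. C10 bears a fluorophenyl ring, its fluorine on the ring carbon next to the one bonded to C10.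

Which bonds break? Two of them: O1-C5 and C5-C6. Cut both and C5 leaves the ring, with O2 as its one partner. Does a bond form between atoms that were apart? None does. Everything else is a change of bond order. C5-O2 rises to a triple bond, and that pair of atoms is the carbon monoxide on the right of the arrow. O1-C10 rises to a double bond, which makes C10 a ketone carbon, still bearing its fluorophenyl ring. C4-C10 drops to a single bond. C6-C4 rises to a double bond. C6 keeps O8, drawn with a double bond on each side of the arrow, and it now carries two double bonds as the ketene carbon. What does C4 hold in the open-chain product? The ester group, the ketone carbon C10 and the ketene carbon C6.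

On geometries from B3LYP-D3(BJ)/def2-SVP throughout: electronic energies in the gas phase, with barriers from the reactant at its lowest located minimum. This step's barrier is 28.1 kcal/mol at M06-2X/def2-TZVP and 27.3 kcal/mol at ωB97M-V/def2-TZVP: it moves by -0.8 kcal/mol. Its class, 219 steps computed alike, has a median of -1.0 kcal/mol for that change, with eight of ten from -1.5 kcal/mol to -0.4 kcal/mol: this step lies inside that span. The barrier at M06-2X/def2-TZVP with the class's median added came within 0.6 kcal/mol of the barrier at ωB97M-V/def2-TZVP in eight of ten or more of these steps: allow for as much on a next step of the class. For this step too the sum came within the allowance: 27.1 kcal/mol, 0.2 kcal/mol from its barrier at ωB97M-V/def2-TZVP.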